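Let us begin at the reactant end of the path, and I want you to look at the step as drawn: `Clc1cccc([C:9]2([C:4](=[O:2])[N-:5][Br:1])CCC2)c1>>Clc1cccc([C:9]2([N:5]=[C:4]=[O:2])CCC2)c1.[Br-:1]`. As drawn, from left to right, this step is a Hofmann rearrangement of an N-haloamide anion to an isocyanate and a halide ion.

Now read the left-hand side with me, atom by atom. You see a four-membered carbon ring and a benzene ring that carries one chlorine atom. The chlorine and the four-membered ring stand meta to each other on that benzene ring. One carbon of the carbon ring, C9, holds the benzene ring, and it also holds the carbonyl carbon C4. C4 is double-bonded to O2 and single-bonded to N5. N5 bears the formal negative charge, and its other neighbour is Br1.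

Now go to the right-hand side. N5 stands on C9, and C4 sits between N5 and O2, with a double bond on each side. Br1 has left the molecule and stands alone as a bromide ion. The benzene ring, its chlorine and the carbon ring appear on both sides alike.

Hold the two sides against each other and you can write the list of changes yourself. C9-N5 forms. C9-C4 breaks. N5-Br1 breaks. C4-N5 rises to a double bond. Notice that C9 swaps a partner: C4 on the left-hand side, N5 on the right-hand side. N5 swaps one too: Br1 on the left-hand side, C9 on the right-hand side.

We need numbers now, so here are the terms. Energies are given in electronic energy at B3LYP-D3(BJ)/ma-def2-SVP (with p functions on hydrogen) in a conductor-like polarizable continuum model of water and a barrier is counted from the minimum at the reactant end of the path, unless something else is named; the geometries were optimised in that medium too. Also, by bond order is meant the Wiberg bond order in the IAO basis, by charge the IAO charge.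

Take the three bonds C9-N5, C9-C4 and N5-Br1 and keep them in view along the path. 26% into the stretch of the path in which the bonds change, the electronic energy at B3LYP-D3(BJ)/ma-def2-SVP (with p functions on hydrogen) in a conductor-like polarizable continuum model of water stands at 12.8 kcal/mol above the minimum at the reactant end of the path; C9-N5 is 2.26 Å long (bond order 0.14), C9-C4 is 1.73 Å long (0.63), N5-Br1 is 2.43 Å long (0.51).

Where does the transition state lie? 33% of the stretch of the path in which the bonds change lies before the transition state. And by bond order? The three forming and breaking bonds have made 42% of their change in bond order at the transition state, on average: by that measure (under 40% early, over 60% late) it is central; where it lies on the way, in per cent of the stretch, is another measure.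

How high is that transition state? The calculation gives a barrier that comes to 13.9 kcal/mol above the minimum at the reactant end of the path, in electronic energy at B3LYP-D3(BJ)/ma-def2-SVP (with p functions on hydrogen) in a conductor-like polarizable continuum model of water. Right beside it stands a barrier that comes to 19.4 kcal/mol above the minimum at the reactant end of the path, in electronic energy at ωB97M-V/def2-TZVP//B3LYP-D3(BJ)/ma-def2-SVP (with p functions on hydrogen) in a conductor-like polarizable continuum model of water.

Do the three bonds change together or one after the other? Along the path N5-Br1 changes before C9-N5, and along the path C9-N5 lags behind C9-C4. The path has a single stage.

Now put your eye on C9-N5 once more, and on the atom Br1. 75% into the stretch of the path in which the bonds change, the electronic energy at B3LYP-D3(BJ)/ma-def2-SVP (with p functions on hydrogen) in a conductor-like polarizable continuum model of water stands at 14.8 kcal/mol below the minimum at the reactant end of the path; C9-N5 is 1.72 Å long (bond order 0.69), C9-C4 is 2.14 Å long (0.10), N5-Br1 is 3.02 Å long (0.01). From the point at 75% of that stretch the energy has 28.4 kcal/mol yet to fall to the minimum at the product end of the path. In the calculation, the step as a whole has a reaction energy of -43.2 kcal/mol between the minima at the two ends of the path, in electronic energy at B3LYP-D3(BJ)/ma-def2-SVP (with p functions on hydrogen) in a conductor-like polarizable continuum model of water.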